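Start with the drawing, everyone: `CC(C)C[C:5]#[CH:8].C[BH:6]C>>CC(C)C/[CH:5]=[CH:8]/[B:6](C)C`. You see two reacting carbons. C8 is the terminal carbon and carries one hydrogen, and C5 carries a methylene group, which leads on to a carbon with two methyl groups. On the other molecule, B6 carries two methyl groups and H6. As drawn, from left to right, this step is a hydroboration of an alkyne by a free monomeric borane, boron and hydrogen adding to one side over four centres. Partner A is `[CH:8]#[C:5]CC(C)C`, which bears C5 and C8, and partner B is `C[BH:6]C`, which bears B6 and H6.

What has to change? You draw C8-B6 as a new bond and C5-H6 as a new bond, and B6-H6 breaks. One convention before we go on: by bond order is meant the Wiberg bond order in the IAO basis, by charge the IAO charge, at B3LYP-D3(BJ)/def2-SVP. Now the open questions. Do the two new bonds grow in step? Which way does charge pass between the partners? What does the bending cost?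

Go to the saddle point. How long are the three bonds there? The optimised structure has lengths of 1.75 Å for C8-B6 and 1.85 Å for C5-H6 and 1.25 Å for B6-H6 at the transition state. And how far has each of them come? C8-B6 has covered 51% of the way to its product bond order, while C5-H6 has covered 13% of the way to its product bond order. B6-H6 has covered 21% of the way to its product bond order. Which of the two new bonds leads? Along the path C5-H6 lags behind C8-B6. Where between reactant and product does this point lie? On average the three forming and breaking bonds stand at 28% of their change in bond order at the transition state, and this is an early transition state. How many stages are there? The path runs in one stage.

Which partner gives up electrons? In the calculation, partner A has given up 0.26 e of charge at the transition state, and partner B has taken up 0.26 e of charge at the transition state. Look at boron alone: it carries 0.20 e on B6 at the reactant end of the path and then 0.02 e on B6 at the transition state.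

Now for energies. Unless the sentence names something else, read every energy as electronic energy at ωB97M-V/def2-TZVP on geometries from B3LYP-D3(BJ)/def2-SVP in the gas phase and every barrier as measured from the complex of the two partners. What does it cost to bend each partner into shape? The electronic distortion energy of partner A at B3LYP-D3(BJ)/def2-SVP in the gas phase, 7.7 kcal/mol, is smaller than that of partner B, 20.7 kcal/mol. Beside these costs stands an electronic interaction energy of -29.1 kcal/mol between the two distorted partners at the transition state at B3LYP-D3(BJ)/def2-SVP in the gas phase.

How high is the climb? The calculation gives a barrier of 5.6 kcal/mol at ωB97M-V/def2-TZVP//B3LYP-D3(BJ)/def2-SVP in the gas phase, in electronic energy, above the complex of the two partners. And where does the path end? It closes with a reaction energy of -45.1 kcal/mol at ωB97M-V/def2-TZVP//B3LYP-D3(BJ)/def2-SVP in the gas phase, in electronic energy, between the minima at the two ends of the path.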